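Look at what stands on the reacting atoms, and take the drawing as your start: `CC(=O)[N-:9][N+:8](C)=[CH2:7].C[CH:4]=[CH2:1]>>CC(=O)[N:9]1[N:8](C)[CH2:7][CH2:1][C@@H:4]1C`. As drawn, from left to right, this step is a 1,3-dipolar cycloaddition of an azomethine imine to an alkene. What is the azomethine imine, `CC(=O)[N-:9][N+:8](C)=[CH2:7]`? You have a chain of three atoms: C7, N8 and N9. C7 is a methylene end, doubly bonded to N8. N8 carries a methyl group and the formal positive charge. N9 carries an acetyl group and the formal negative charge. And the alkene, `C[CH:4]=[CH2:1]`? That is propene: C1 is its methylene end, C4 bears a methyl group and one hydrogen, and a double bond joins the two. Now turn to the right-hand side, `CC(=O)[N:9]1[N:8](C)[CH2:7][CH2:1][C@@H:4]1C`. You find one molecule with a saturated ring of five atoms: two neighbouring nitrogens and three carbons. What is new there? Two bonds form. C7-C1 joins the two methylene ends, and N9-C4 joins the acetyl-bearing nitrogen to the methyl-bearing alkene carbon. What is gone? C7-N8 drops to a single bond, and C1-C4 drops to a single bond, with each pair of atoms still bonded. N8 and N9 carry no formal charge on this side. C4 is a stereocentre here, drawn with a defined configuration. All energies are electronic energies in the gas phase; the geometries come from B3LYP-D3(BJ)/def2-SVP and stay the same at both levels; a reaction energy is the difference between the separate, relaxed molecules of the two sides. At B3LYP-D3(BJ)/def2-SVP this step's reaction energy is -49.0 kcal/mol; at ωB97M-V/def2-TZVP it is -50.9 kcal/mol; that is a shift of -1.9 kcal/mol. In this class, with 238 steps counted, shifts run from -2.9 kcal/mol to -0.7 kcal/mol in eight cases of ten, with a median of -1.9 kcal/mol; this step is among those counted and lies inside that span. With a further step of this class in hand, the class's rule gives that step's reaction energy at ωB97M-V/def2-TZVP as the one at B3LYP-D3(BJ)/def2-SVP less 1.9 kcal/mol, allowing 1.2 kcal/mol, as far as that span reaches from the median; the margin is on the shift between the two levels alone, not on how accurate either level is. Worked on this step, -49.0 kcal/mol less 1.9 kcal/mol makes -50.9 kcal/mol: the value at ωB97M-V/def2-TZVP, to the tenth.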